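The bonds to be made and broken are read from the reaction `O=c1o[cH:6][c:2](-c2ccccc2)[cH:9][cH:8]1.CS[C:7]#[CH:3]>>CS[C:7]1=[CH:3][C@@H:6]2OC(=O)[C@H:8]1[CH:9]=[C:2]2c1ccccc1`. The step drawn here, read from left to right, is a Diels-Alder reaction of a 2-pyrone with an alkyne. Two bonds form, C8-C7 and C6-C3, and none breaks. The pyrone `O=c1[cH:8][cH:9][c:2](-c2ccccc2)[cH:6]o1` is a six-membered ring of five carbons and one oxygen: the ring oxygen is bonded to C6 and to the carbonyl carbon, and the carbonyl carbon is bonded to C8. Along the ring from C6 stand C2, C9 and C8. C6, C9 and C8 each carry one hydrogen, and C2 carries the phenyl group. The alkyne `[CH:3]#[C:7]SC` has a methylsulfanyl group on C7 and a hydrogen on C3. C8, the neighbour of the carbonyl carbon, bonds to the sulfur-bearing carbon C7, and C6, the neighbour of the ring oxygen, bonds to the terminal carbon C3. Written with localised double bonds, the pyrone has double bonds at C2-C6 and C8-C9. In the product `CS[C:7]1=[CH:3][C@@H:6]2OC(=O)[C@H:8]1[CH:9]=[C:2]2c1ccccc1`, C2-C6 drops to a single bond, C8-C9 drops to a single bond, and C9-C2 rises to a double bond. C7-C3, a triple bond in the alkyne, drops to a double bond. C6 and C8 each carry a hydrogen in the product and are joined by three bridges of two atoms: C3 and C7, C2 and C9, and the ring oxygen with the carbonyl carbon. One level serves throughout, B3LYP-D3(BJ)/def2-SVP, and the energies are electronic; the structures are the gas-phase ones throughout, and a solvent model is laid on them in single-point calculations; every barrier is taken from the separated molecules. For this step the calculation gives a barrier of 13.4 kcal/mol in the gas phase and of 13.6 kcal/mol in a conductor-like polarizable continuum model of acetonitrile; the shift with the change of medium is +0.2 kcal/mol. Among the steps counted for the class, 389 in all, the median of the shifts is +1.3 kcal/mol, and +0.4 kcal/mol to +2.2 kcal/mol is the span of eight in ten; this step is one of the counted; it lies below that span. If a further step of this class is in question, the estimate of the barrier in the conductor-like model of acetonitrile is the value in the gas phase plus 1.3 kcal/mol; that estimate has a margin of 0.9 kcal/mol (so far does the span reach from its median); the margin is as wide as the shift scatters in the class and says nothing of a model's accuracy; with 0.9 kcal/mol of margin on 1.3 kcal/mol, eight cases of ten share the sign of the shift, while its size runs from +0.4 kcal/mol to +2.2 kcal/mol. Taking this step as the case, 13.4 kcal/mol plus 1.3 kcal/mol is 14.7 kcal/mol; in the conductor-like model of acetonitrile the calculation finds 13.6 kcal/mol; the gap, 1.1 kcal/mol, lies outside the margin; without the 1.3 kcal/mol of the rule the gap is 0.2 kcal/mol, the smaller of the two: here the 1.3 kcal/mol takes the estimate further off. B3LYP-D3(BJ)/def2-SVP puts this step's gas-phase barrier too low: on the same geometries ωB97M-V/def2-TZVP gives 22.3 kcal/mol.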